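`Cl[C:4]#[N+:7][N-:1]c1ccccc1.CCOC[C:5]#[CH:9]>>CCOC[c:5]1[n:1](-c2ccccc2)[n:7][c:4](Cl)[cH:9]1`

`c1ccc([N-:1][N+:7]#[CH:4])cc1.CCOC[C:5]#[CH:9]>>CCOC[c:5]1[n:1](-c2ccccc2)[n:7][cH:4][cH:9]1`

The pair shown is made of two reactions of a single class: from left to right as drawn, a 1,3-dipolar cycloaddition of a nitrile imine to an alkyne each time.

Same in both the chloro member and the hydrogen member: the alkyne partner, with C5 and C9 as its triple-bonded carbons, C9 carrying a hydrogen atom and C5 an ethoxymethyl group, and a phenyl ring on N1 of the nitrile imine. Left-hand side of each: two separate molecules, that alkyne and a nitrile imine built on the chain of C4, N7 and N1. N7 carries a formal plus charge and N1 a formal minus charge. Right-hand side of each: one molecule, holding a ring of five atoms, C5, N1, N7, C4 and C9, with no formal charges.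

Bonds, once for both members. The right-hand side has two bonds that the left-hand side lacks: the new bond C4-C9 and the new bond N1-C5. What is gone is two triple bonds: on the left, C4-N7 and C9-C5 are drawn triple, and on the right each of these atom pairs is joined by a ring bond.

The one changed group: a chlorine atom on C4 in the chloro member, a hydrogen atom on C4 in the hydrogen member. On the left it sits on the end carbon of the nitrile imine, triple-bonded to N7. On the right it sits on the ring carbon between N7 and C9. On both sides, then, it stands directly on an atom whose bonds change.

The structures of reactants and products were optimised once, at B3LYP-D3(BJ)/def2-SVP, and both levels use them; either member's reaction energy is a difference between the separate, relaxed molecules of the two sides: right-hand side less left-hand side; lower means further towards the negative; at 1.0 kcal/mol or less apart, two reaction energies are too close to call; gas phase and electronic energy are common to the four reaction energies.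

The chloro member's reaction energy at B3LYP-D3(BJ)/def2-SVP amounts to -116.3 kcal/mol, the hydrogen member's to -111.2 kcal/mol; the difference comes to 5.1 kcal/mol, and the lower value belongs to the chloro member.

At ωB97M-V/def2-TZVP the reaction energy of the chloro member is -118.8 kcal/mol and that of the hydrogen member -112.2 kcal/mol: the chloro member is lower in reaction energy by 6.6 kcal/mol.

Subtracting the chloro member's reaction energy from the hydrogen member's gives the energy of a formal exchange: the hydrogen member's reaction forwards, the chloro member's backwards.

Between B3LYP-D3(BJ)/def2-SVP and ωB97M-V/def2-TZVP the shifts in reaction energy are -2.5 kcal/mol for the chloro member, -1.0 kcal/mol for the hydrogen member; that takes the difference from +5.1 kcal/mol to +6.6 kcal/mol: a change of 1.5 kcal/mol.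

For 114 pairs from 136 reactions of the class, the median shift of a reaction energy is 2.5 kcal/mol in size, the median change of a difference 0.4 kcal/mol; eight in ten differences change by 1.1 kcal/mol or less; ranking is possible at B3LYP-D3(BJ)/def2-SVP for 87 pairs: at ωB97M-V/def2-TZVP the ranking comes out the same in 83, opposite in none, too close to call in 4; that count includes this pair.

For a pair of the class that was not counted, carry the difference at B3LYP-D3(BJ)/def2-SVP over unchanged; eight times out of ten the difference at ωB97M-V/def2-TZVP lies within 1.1 kcal/mol of that; in 83 of the 87 ranked pairs the lower member stays the same; for a single reaction energy the median shift is 2.5 kcal/mol, two times the difference's 0.4 kcal/mol or more; whether either level is right in itself, these counts do not say.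

The rule, applied to this pair, misses by 1.5 kcal/mol, outside the 1.1 kcal/mol allowed; and the chloro member keeps the lower reaction energy from B3LYP-D3(BJ)/def2-SVP to ωB97M-V/def2-TZVP.

How often such an estimate holds was counted on some computed cases of the class; for further cases it may hold less often.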